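`C[O:3][C:8]Cc1cccnc1.CC[SiH3:4]`

At C8 two bonds have to be made and at Si4 one has to be given up: C8-Si4 forms, C8-H4 forms, and Si4-H4 breaks. In the drawn product the former H4 sits on C8 and Si4 is bonded to C8, so one carbon takes up both partners of the broken bond. The reaction is drawn as `C[O:3][C:8]Cc1cccnc1.CC[SiH3:4]>>CC[SiH2:4][C@@H:8](Cc1cccnc1)[O:3]C`. The step drawn here, read from left to right, is an insertion of a singlet carbene into the Si-H bond of a hydrosilane.

On the left stands the carbene. C8 carries two bonds there, one to O3 and one to a methylene carbon. O3 bears a methyl group, and the methylene carbon bears a pyridine ring. The other partner is built around Si4, which carries an ethyl group and three hydrogens, and H4 is the hydrogen drawn as reacting. On the right, C8 has four substituents: Si4, the former H4, O3 and the methylene carbon. Si4 keeps its ethyl group and two hydrogens.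

The drawings give the two ends and leave open what lies between them, so the path itself has to be followed. The path runs in one stage. Throughout this discussion, energies are given in electronic energy at B3LYP-D3(BJ)/def2-SVP in the gas phase and a barrier is counted from the complex of the two partners, unless something else is named. Likewise, the bond orders are of Wiberg's kind, in the IAO basis and the charges are IAO charges.

The atoms to watch are C8, Si4 and H4, and the three distances among them. Once 2% of the stretch of the path in which the bonds change lies behind, the electronic energy at B3LYP-D3(BJ)/def2-SVP in the gas phase has come to 1.2 kcal/mol above the complex of the two partners; C8-Si4 measures 2.90 Å (bond order 0.09), C8-H4 measures 2.44 Å (0.03), Si4-H4 measures 1.50 Å (0.91).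

Where does the transition state lie? The transition state lies at 52% of the stretch of the path in which the bonds change. And how much of their way have the three bonds covered there? Early or late is judged here by the bond orders: on average the three forming and breaking bonds have come 24% of their way at the transition state (early under 40%, late over 60%), which makes it early; the place on the way, in per cent of the stretch, is a second measure.

How high is the transition state? The calculation gives a 3.2 kcal/mol barrier above the complex of the two partners, in electronic energy at B3LYP-D3(BJ)/def2-SVP in the gas phase. Beside it stands a 3.7 kcal/mol barrier above the complex of the two partners, in electronic energy at ωB97M-V/def2-TZVP//B3LYP-D3(BJ)/def2-SVP in the gas phase.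

Past the transition state, where does H4 stand between Si4 and C8, and what has become of the energy? Once 75% of the stretch of the path in which the bonds change lies behind, the electronic energy at B3LYP-D3(BJ)/def2-SVP in the gas phase has come to 0.1 kcal/mol below the complex of the two partners; C8-Si4 measures 2.09 Å (bond order 0.58), C8-H4 measures 1.63 Å (0.43), Si4-H4 measures 1.65 Å (0.46).

From the point at 75% of that stretch the energy has 66.8 kcal/mol yet to fall to the minimum at the product end of the path. The path as a whole comes out with a -66.9 kcal/mol reaction energy between the minima at the two ends of the path, in electronic energy at B3LYP-D3(BJ)/def2-SVP in the gas phase.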